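Student: What happens when this azide meets this alkene, and how do we follow it along the path?

Tutor: Let us start from the drawing, `O=[N+]([O-])c1ccc([N:4]=[N+:6]=[N-:9])cc1.CC(=O)[C:7](C)=[CH2:8]>>CC(=O)[C@:7]1(C)[N:9]=[N:6][N:4](c2ccc([N+](=O)[O-])cc2)[CH2:8]1`. Look at the azide. N4 is the nitrogen bonded to the benzene ring, and that ring carries a nitro group on the carbon opposite N4. N6 is the central nitrogen of the chain, with a formal plus charge, and N9 is the terminal nitrogen, with a formal minus charge. Now the other molecule. In the alkene, C8 is a methylene end, bonded to two hydrogens and to C7. C7 is the substituted end: it bears a methyl group and a ketone carbonyl group. So N4 and C7 are the reacting atoms that carry substituents, while N9 and C8 carry none.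

On the right of the arrow, two bonds form, N4-C8 and N9-C7. As drawn, N4-N6 drops to a single bond and C8-C7 drops to a single bond. The formal charges on the chain are gone. The product holds a five-membered ring, made of three nitrogens and two carbons. C7 now carries four different groups: N9, C8, the methyl group and the carbonyl group.

The step drawn here, read from left to right, is a 1,3-dipolar cycloaddition of an azide to an alkene.

Two conventions come next. Energies are given in electronic energy at B3LYP-D3(BJ)/def2-SVP in the gas phase and a barrier is counted from the complex of the two partners, unless something else is named. Bond orders are Wiberg bond orders in the IAO basis and charges are IAO charges.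

Now we walk the path, pair of atoms by pair of atoms. Take N4 with C8, and N9 with C7. 27% of the way along the stretch of the path in which the bonds change, the electronic energy at B3LYP-D3(BJ)/def2-SVP in the gas phase lies 16.5 kcal/mol above the complex of the two partners; N4-C8 measures 2.27 Å (bond order 0.18), N9-C7 measures 2.44 Å (0.14).

Where on this stretch does the transition state lie? The transition state comes at 43% of the stretch of the path in which the bonds change.

How high does it stand? The calculation finds a barrier of 18.5 kcal/mol in electronic energy above the complex of the two partners at B3LYP-D3(BJ)/def2-SVP in the gas phase. Beside it stands a barrier of 22.7 kcal/mol in electronic energy above the complex of the two partners at ωB97M-V/def2-TZVP//B3LYP-D3(BJ)/def2-SVP in the gas phase.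

How far have the two forming bonds moved by then? The two forming bonds have made 33% of their change in bond order at the transition state, on average: by that measure (under 40% early, over 60% late) it is early; where it lies on the way, in per cent of the stretch, is another measure. The path has a single stage.

Now return to N4-C8 and N9-C7, the two bonds of the new ring. 100% of the way along the stretch of the path in which the bonds change, the electronic energy at B3LYP-D3(BJ)/def2-SVP in the gas phase lies 14.0 kcal/mol below the complex of the two partners; N4-C8 measures 1.53 Å (bond order 0.93), N9-C7 measures 1.59 Å (0.89). The point at 100% of that stretch is not the path's end: its energy stands 7.7 kcal/mol above the minimum at the product end of the path. The step has a reaction energy of -21.7 kcal/mol in electronic energy between the minima at the two ends of the path at B3LYP-D3(BJ)/def2-SVP in the gas phase.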